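`c1c2c(ccc1)occ2[CH:8]=[O:3].C1[C:11](=[CH:7]COC1)[N:4]1[C@@H](CCC1)[C:1]([OH:5])=O`

On seeing these structures the forecaster thought at once of the acid proton H5: `c1c2c(ccc1)occ2[CH:8]=[O:3].C1[C:11](=[CH:7]COC1)[N:4]1[C@@H](CCC1)[C:1]([OH:5])=O>>c1oc2ccccc2c1[C@H:8]([OH:3])[C@H:7]1COCC/[C:11]1=[N+:4]1/[C@@H](CCC1)[C:1]([O-:5])=O`.

On the left stand the substrate, whose aldehyde carbon C8 bears O3, and the pyranone proline enamine, whose ring carbon C7 is doubly bonded to C11, with C11 bonded to N4. The carboxylic acid on the proline ring holds H5 on O5. On the right, C8 and C7 are joined and the former H5 sits on O3. N4 carries a positive formal charge and a double bond to C11, the C11-C7 and O3-C8 double bonds have become single, and the carboxylate group carries a negative formal charge. Two bonds form, C8-C7 and O3-H5, and one breaks, H5-O5. The step is an addition of a proline enamine to an aldehyde.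

The forecaster reasoned that C7 would attack C8 while the acid handed H5 to O3. It reasoned that nothing outside the molecule could stabilise separated charge in the gas phase, so the proton transfer would have to accompany bond formation.

The forecaster thought that conjugation with the ring should lower the electrophilicity of C8 somewhat. The forecaster expected the enamine to be a good donor and the acid to activate the carbonyl strongly through its contact with O3. It reasoned that dispersion between the partners should help too. The forecaster concluded that the electronic energy of the saddle point should lie close to the separate molecules and somewhat above them. The forecaster argued that joining two molecules into one ordered cyclic assembly should cost free energy at standard pressure and that this cost would come on top of the electronic term.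

For the proton, the forecaster reasoned that O3 would grow increasingly basic as C8-C7 shortened. It expected O5 to become a carboxylate-like acceptor and H5 to be shared between the two oxygens in a short, strong contact. The forecaster thought that the oxygen of a neutral aldehyde would become basic only late. It assumed that the charged product would enjoy no strong advantage in the gas phase. The forecaster concluded that H5 should lie slightly nearer O5 than O3, with H5-O5 clearly stretched and O3-H5 only a little longer.

The zero is the separate molecules, in gas-phase free energy (1 atm, 298 K, low modes treated after Grimme). The source of both geometries and energies is a neural network potential, OrbMol v2.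

The calculation arrives at a 21.7 kcal/mol barrier. The blind guess of 17.0 kcal/mol for the barrier was 4.7 kcal/mol too low. For the step as a whole, the calculation gives a reaction energy of 10.9 kcal/mol, between the separate, relaxed molecules of both sides. The path was followed from one starting conformer.

Geometry is the next question, and the bond between the two molecules comes with C8-C7 at 1.97 Å at the saddle and C8-C7 at 1.59 Å in the path's last minimum. The Wiberg bond orders were taken from GFN2-xTB. The carbon framework of the saddle point shows a C8-C7 bond order of 0.45 in the transition structure, a C11-C7 bond order of 1.29 and an N4-C11 bond order of 1.42. The two carbon-oxygen bonds in play show an O3-C8 bond order of 1.34 and an O5-C1 bond order of 1.29. Around the proton stand an O3-H5 bond order of 0.31 and an H5-O5 bond order of 0.53.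

The acid group supplies the remaining geometry, with H5-O5 at 0.98 Å at the path's start and H5-O5 at 1.11 Å at the saddle point. The forecast of 1.17 Å for H5-O5 turned out 0.06 Å too long. On the aldehyde oxygen the optimised product has O3-H5 of length 1.00 Å at the product end of the path. O3-H5 at the saddle point, 1.30 Å, is longer than H5-O5, 1.11 Å. The blind guess of 1.26 Å for O3-H5 at the saddle came out 0.04 Å too short. The potential mimics ωB97M-V with def2-TZVPD. The energy of the saddle point was lowered by three tenths of a kcal/mol, a shift fitted to DFT on related steps.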